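`COC[C:7](C)=[O+:2][BH3-:8]`

A methyl group and a methoxymethyl group sit on the carbonyl carbon C7 of the reactant `COC[C:7](C)=[O+:2][BH3-:8]`, and the carbonyl oxygen O2 carries the boron atom B8, which holds three hydrogens, H8 among them. The product side of the step is the alkoxyborane `COC[C@H:7](C)[O:2][BH2:8]`. The step drawn here, read from left to right, is a hydride shift from boron to carbon in the Lewis adduct of a borane and a carbonyl compound. On the left the formal charges stand as plus on O2 and minus on B8, and on the right neither atom bears one. The product side has one new bond, H8-C7, and the B8-H8 bond of the reactant side is lost. The C7-O2 bond drops to a single bond in the same step. B8 has two hydrogens on the right, and C7, which held no hydrogen on the left, now holds the former H8. With H8, O2, the methyl group and the methoxymethyl group, C7 carries four different groups on the right, and the drawing gives this new stereocentre one defined configuration. In this class one molecule becomes another; the level is B3LYP-D3(BJ)/def2-SVP in the gas phase, for geometries and harmonic frequencies too; a reaction energy here is the product side's energy less the reactant side's, taken between the reactant and the product, each at its lowest located minimum. The electronic reaction energy of this step, -33.0 kcal/mol, becomes -30.2 kcal/mol with zero-point energy: the correction amounts to +2.8 kcal/mol. The correction is a change in zero-point energy, the energy that every vibration keeps even at absolute zero: as many molecules leave as entered, and what changes is how stiff the vibrations are. For the 14,077 computed steps of whatever class in which one molecule becomes another, the largest with 26 non-hydrogen atoms, the correction has a median of 0.0 kcal/mol, and four in five lie between -0.9 kcal/mol and +1.8 kcal/mol; without a class to go by, the estimate is the electronic reaction energy itself, give or take 1.8 kcal/mol. The 253 steps counted for this class have their median correction at +2.6 kcal/mol, and four in five of the corrections lie between +2.1 kcal/mol and +2.8 kcal/mol; this step's own correction lies at the upper end of that range. The finer rule puts the reaction energy with zero-point energy of a further step of the class at its electronic reaction energy plus 2.6 kcal/mol, margin 0.5 kcal/mol, that range's farthest reach from its median; both margins are on the correction between the two kinds of energy, neither on the level's own error. Worked on this step, the rule by the count of molecules keeps -33.0 kcal/mol; computed: -30.2 kcal/mol; 2.8 kcal/mol apart, outside the count's margin of 1.8 kcal/mol. The class's rule on this step: -33.0 kcal/mol plus 2.6 kcal/mol gives -30.4 kcal/mol, 0.2 kcal/mol from the computed -30.2 kcal/mol, inside the class's margin of 0.5 kcal/mol; the nearer estimate is the class's.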